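`Fc1ccc([N:7]=[N+:3]=[N-:4])cc1.C[C:8]#[C:1]c1ccccn1`

Two bonds have to be made in this step, N7-C8 and N4-C1, and the drawing shows no bond that has to be broken outright. The atoms that carry them come from two separate molecules. The reaction as drawn is `Fc1ccc([N:7]=[N+:3]=[N-:4])cc1.C[C:8]#[C:1]c1ccccn1>>C[c:8]1[n:7](-c2ccc(F)cc2)[n:3][n:4][c:1]1-c1ccccn1`. The step drawn here, read from left to right, is a 1,3-dipolar cycloaddition of an azide to an alkyne.

Take the azide side. N7 is the nitrogen that carries the fluorophenyl ring, N3 is the central nitrogen with the formal positive charge, and N4 is the terminal nitrogen with the formal negative charge. The fluorine sits para to N7 on that ring. On the other side, C8 and C1 are the two carbons of the triple bond. C8 carries the methyl group, and C1 carries the pyridine ring, joined through the ring carbon next to the ring nitrogen. The labels pair the atoms up: N7 goes to C8 and N4 goes to C1. That places the methyl group on the carbon bonded to N7 and the pyridine ring on the carbon bonded to N4. In the drawn product, N7, N3, N4, C1 and C8 make up a ring of five atoms, and N7-N3, N3-N4 and C8-C1 are all bonds of that ring.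

Two conventions hold for all that comes next. The level is B3LYP-D3(BJ)/def2-SVP in the gas phase, the energies are given in electronic energy and a barrier is counted from the complex of the two partners, unless something else is named. By bond order is meant the Wiberg bond order in the IAO basis, by charge the IAO charge.

How far apart are N7 and C8, and N4 and C1, on the reactant side of the stretch where the bonds change? The point at 4% of the stretch of the path in which the bonds change has an electronic energy at B3LYP-D3(BJ)/def2-SVP in the gas phase of 18.7 kcal/mol above the complex of the two partners, with 2.52 Å for N7-C8 (bond order 0.07), 2.50 Å for N4-C1 (0.08).

Where does the transition state lie on that stretch? The transition state lies at 27% of the stretch of the path in which the bonds change. How should that place be read, early or late? Early or late is judged here by the bond orders: on average the two forming bonds have come 20% of their way at the transition state (early under 40%, late over 60%), which makes it early; the place on the way, in per cent of the stretch, is a second measure.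

How high is it? The climb comes out as a barrier that comes to 22.9 kcal/mol in electronic energy above the complex of the two partners at B3LYP-D3(BJ)/def2-SVP in the gas phase. Beside it stands a barrier that comes to 26.7 kcal/mol in electronic energy above the complex of the two partners at ωB97M-V/def2-TZVP//B3LYP-D3(BJ)/def2-SVP in the gas phase. The path has a single stage.

What do N7-C8 and N4-C1 look like toward the product side of that stretch? The point at 99% of the stretch of the path in which the bonds change has an electronic energy at B3LYP-D3(BJ)/def2-SVP in the gas phase of 42.0 kcal/mol below the complex of the two partners, with 1.47 Å for N7-C8 (bond order 1.15), 1.40 Å for N4-C1 (1.24). The point at 99% of that stretch is not the path's end: its energy stands 24.6 kcal/mol above the minimum at the product end of the path. The step as drawn carries a reaction energy that comes to -66.6 kcal/mol in electronic energy between the minima at the two ends of the path at B3LYP-D3(BJ)/def2-SVP in the gas phase.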